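Student: In `C#[C:8][CH:6](N(C)C)[CH:1]=[C:9]=[NH:7]>>[H]/[N:7]=[C:9]([C:8]#C)/[CH:1]=[CH:6]/N(C)C`, which bonds change, and how high does the barrier come out?

Tutor: Look at what sits on the reacting atoms. In the reactant `C#[C:8][CH:6](N(C)C)[CH:1]=[C:9]=[NH:7]`, C6 is a saturated carbon that carries four things: a hydrogen, the dimethylamino group, the ethynyl group through C8, and C1. C1 is doubly bonded to C9, and C9 is doubly bonded to N7, which bears a hydrogen. In the product `[H]/[N:7]=[C:9]([C:8]#C)/[CH:1]=[CH:6]/N(C)C`, the ethynyl group sits on C9. Two bonds tell the story: C6-C8 breaks and C9-C8 forms. Within the chain, C6-C1 rises to a double bond, and C9-C1 drops to a single bond. The dimethylamino group stays on C6 on both sides. The four atoms C6, C1, C9 and C8 make up the ring of the transition state.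

What would somebody guess from the drawings alone? A forecaster who saw only the structures reasoned that C6 would become short of electrons as its bond to C8 loosened. It reasoned that the lone pair of the dimethylamino group would make up for this. The forecaster thought that C9 would accept electron density and that C8 could carry negative charge well. It pictured something like an ion pair at the saddle point, with the ethynyl group bridging C6 and C9. On these grounds it expected the breaking bond to be clearly stretched while the new bond would still be weak, and it expected the forming bond to be the longer of the two. The forecaster also reasoned that the conjugated product would make the step well downhill, which in its view should keep the barrier moderate.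

Now the saddle point itself. For the two distances the calculation gives this comparison: C9-C8 at the transition state, 1.82 Å, is shorter than C6-C8, 1.88 Å. The guess that the forming bond would be the longer of the two did not hold. For the forming bond, the blind forecast of 2.15 Å for C9-C8 at the transition state came out 0.33 Å too long. For the breaking bond, the forecast of 2.05 Å for C6-C8 came out 0.17 Å too long.

Distances alone do not tell how far a bond has come, and for that we turn to bond orders; charges are IAO charges and bond orders are Wiberg bond orders in the IAO basis, at B3LYP-D3(BJ)/def2-SVP on the data set's geometries. The calculation gives a C9-C8 bond order of 0.55 at the transition state and a C6-C8 bond order of 0.50. On how far each has come: C9-C8 has made 52% of its change in bond order, and C6-C8 has made 51% of its change in bond order. On these two bonds, the blind forecast that C6-C8 would be further along than C9-C8 at the transition state stays open: the calculation does not settle it. As for where the saddle point stands between the two sides, the transition state is central.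

Is there charge on the bridging carbon? The calculation finds C8 with a charge of -0.15 e at the transition state, next to C6 with a charge of 0.07 e and C9 with a charge of 0.20 e.

Only now the energies, and a word on conventions: the level is B3LYP-D3/TZVP in the gas phase and the energies are given in electronic energy, unless something else is named; a barrier is counted from the reactant as the data set optimised it on its own. The energies are the RGD1 data set's own, at B3LYP-D3/TZVP; the set assigned the saddle point to this reaction with a trained classifier and reports no path followed from it at a DFT level; bond orders and charges are ours, at B3LYP-D3(BJ)/def2-SVP on the data set's geometries. For the forward step the calculation gives a barrier of 46.9 kcal/mol in electronic energy at B3LYP-D3/TZVP in the gas phase (above the reactant as the data set optimised it on its own). On that number, the blind forecast of 28.0 kcal/mol for the barrier in electronic energy at B3LYP-D3/TZVP in the gas phase (above the reactant as the data set optimised it on its own) came out 18.9 kcal/mol too low. Comparing the two sides, the calculation gives a reaction energy of -19.6 kcal/mol in electronic energy at B3LYP-D3/TZVP in the gas phase (between the molecules of the two sides, each as the data set optimised it on its own). For the way back it gives a reverse barrier of 66.5 kcal/mol in electronic energy at B3LYP-D3/TZVP in the gas phase (above the product as the data set optimised it on its own).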